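Bonds to make and break, read off `Fc1c(F)c(F)c([N:7]=[N+:8]=[N-:1])c(F)c1F.CN(C)C(=O)[C:4]#[N:6]>>CN(C)C(=O)[c:4]1[n:7](-c2c(F)c(F)c(F)c(F)c2F)[n:8][n:1][n:6]1`: N7-C4 forms and N1-N6 forms, and no atom is cut off from a partner it has on the left. The step drawn here, read from left to right, is a 1,3-dipolar cycloaddition of an organic azide to a cyano group.

Left side, the azide: a pentafluorophenyl ring, six ring carbons with five fluorine atoms, whose remaining ring carbon is tied to N7. From N7 the azide chain runs on through N8 to N1, the open end. As drawn, N8 carries a formal plus charge and N1 a formal minus charge, and N8-N1 is a double bond. Left side, the other partner: a dimethylamide whose carbonyl carbon bears the cyano group. C4 is the cyano carbon, joined to that carbonyl carbon, and N6 is the cyano nitrogen, with C4 as its one neighbour. C4-N6 is drawn triple.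

Right side, a single molecule with no formal charges anywhere. It holds a five-membered ring of four nitrogens and one carbon, a tetrazole. Its atoms run C4, N7, N8, N1, N6 and back to C4. The new bond N7-C4 ties the aryl-bearing nitrogen of the azide to the cyano carbon, and the new bond N1-N6 ties the open end of the azide to the cyano nitrogen. N8-N1 and C4-N6 both stand in the ring now, as ring bonds. On the ring, N7 bears the pentafluorophenyl group and C4 bears the dimethylamide carbonyl carbon, while N8, N1 and N6 bear no substituent.

Each reaction energy is taken between the separate, relaxed molecules of the two sides; the two levels differ in how the energy is computed, not in the structures: the geometries are those of B3LYP-D3(BJ)/def2-SVP; the comparison is of electronic energies in the gas phase. From M06-2X/def2-TZVP to ωB97M-V/def2-TZVP this step's reaction energy goes from -28.8 kcal/mol to -33.2 kcal/mol: a shift of -4.4 kcal/mol. For this class (31 counted steps), the median shift is -3.2 kcal/mol, with eight of ten between -4.2 kcal/mol and -2.4 kcal/mol; among those counted, this step lies under that span. For a further step in this class, the class's rule gives that step's reaction energy at ωB97M-V/def2-TZVP as the one at M06-2X/def2-TZVP less 3.2 kcal/mol, give or take 1.0 kcal/mol, that span's farthest reach from its median; it is the shift's spread that the margin measures: how near either level comes to the true value is another matter. Worked on this step, -28.8 kcal/mol less 3.2 kcal/mol makes -32.0 kcal/mol; the calculation at ωB97M-V/def2-TZVP has -33.2 kcal/mol, a gap of 1.2 kcal/mol, outside the margin; without the median shift the two values lie 4.4 kcal/mol apart.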